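Student: How high is the barrier when this diazo compound adds to ethene, and how does the number depend on the level it is quoted at?

Tutor: Start with the drawn structures. In `CC[C:7](C)=[N+:8]=[N-:9]` the carbon C7 carries an ethyl group and a methyl group and is double-bonded to N8, which bears the formal positive charge; N9 at the end bears the negative one. The other molecule, `[CH2:6]=[CH2:3]`, is two methylene ends, C6 and C3, with nothing but hydrogen on them. In the product `CC[C@:7]1(C)[N:8]=[N:9][CH2:3][CH2:6]1` C7 is joined to C6 and N9 to C3, so two new bonds appear: C7-C6 forms and N9-C3 forms. The double bond C7-N8 drops to a single bond, and C6-C3 drops to a single bond as well. At the saddle point the reacting atoms C7, N8, N9, C3 and C6 form a ring of five atoms.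

What does it cost to reach that saddle point, and what comes back once the ring is closed? A convention comes before any energy: energies are given in electronic energy at B3LYP-D3(BJ)/def2-SVP in the gas phase, unless something else is named, and a barrier is counted from the separated molecules. The saddle point and the minima on both sides were optimised at B3LYP-D3(BJ)/def2-SVP, and every other level is a single point on those geometries. For the geometry's own level the calculation finds a barrier in electronic energy above the separated molecules at B3LYP-D3(BJ)/def2-SVP in the gas phase that comes to 8.2 kcal/mol. The step as a whole has a reaction energy of -38.2 kcal/mol in electronic energy between the separate, relaxed molecules of the two sides at B3LYP-D3(BJ)/def2-SVP in the gas phase.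

What remains of the barrier when the dispersion term is left out? The result is a barrier in electronic energy above the separated molecules at B3LYP/def2-SVP//B3LYP-D3(BJ)/def2-SVP in the gas phase that comes to 14.5 kcal/mol. Seen from the other side, at B3LYP-D3(BJ)/def2-SVP, in electronic energy, the D3(BJ) dispersion term lowers the barrier, counted from the separated molecules, by 6.4 kcal/mol.

Now keep the dispersion term and exchange the basis set. That single point yields a barrier in electronic energy above the separated molecules at B3LYP-D3(BJ)/6-31G(d)//B3LYP-D3(BJ)/def2-SVP in the gas phase that comes to 6.8 kcal/mol. Against the geometry's own level, in electronic energy in the gas phase, the change from B3LYP-D3(BJ)/def2-SVP to B3LYP-D3(BJ)/6-31G(d)//B3LYP-D3(BJ)/def2-SVP lowers the barrier, counted from the separated molecules, by 1.4 kcal/mol. The reaction energy has its own entry here, a reaction energy of -42.0 kcal/mol in electronic energy between the separate, relaxed molecules of the two sides at B3LYP-D3(BJ)/6-31G(d)//B3LYP-D3(BJ)/def2-SVP in the gas phase.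

One level is left, and what does it say? Its single point comes out as a barrier in electronic energy above the separated molecules at M06-2X/6-311+G(d,p)//B3LYP-D3(BJ)/def2-SVP in the gas phase that comes to 10.4 kcal/mol. For the whole step it has a reaction energy of -44.2 kcal/mol in electronic energy between the separate, relaxed molecules of the two sides at M06-2X/6-311+G(d,p)//B3LYP-D3(BJ)/def2-SVP in the gas phase. As for the shift, in electronic energy in the gas phase, the change from B3LYP-D3(BJ)/def2-SVP to M06-2X/6-311+G(d,p)//B3LYP-D3(BJ)/def2-SVP raises the barrier, counted from the separated molecules, by 2.2 kcal/mol.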